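To the forecaster only the structures, the changing bonds, the level and the medium were open. To the forecaster no number of the calculation was open. The drawing looks like this: `C[N+:5](=[CH2:9])[N-:1]C(=O)C(F)(F)F.CS(=O)(=O)[C:8](C)=[CH2:7]>>CS(=O)(=O)[C@@:8]1(C)[N:1](C(=O)C(F)(F)F)[N:5](C)[CH2:9][CH2:7]1`. As drawn, from left to right, this step is a 1,3-dipolar cycloaddition of an azomethine imine to an alkene. Partner A is `[CH2:9]=[N+:5](C)[N-:1]C(=O)C(F)(F)F`, which bears N1, N5 and C9, and partner B is `[CH2:7]=[C:8](C)S(C)(=O)=O`, which bears C7 and C8.

Reading the drawing is plain work. N5 carries a methyl group and a formal plus charge, and it is doubly bonded to C9. N1 carries the trifluoroacetyl group and a formal minus charge. On the alkene, C8 carries a methyl group and the methylsulfonyl group, while C7 is the bare methylene end. C9-C7 and N1-C8 form. C9-N5 and C7-C8 each drop to a single bond. The product is a five-membered ring.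

From there the forecaster went to work on the two new bonds. The forecaster reasoned that C9 and C7 were open ends whose orbitals should match well, and that this pair should make the closer contact at the transition state. The forecaster reasoned that the acyl group would pull charge away from N1 and leave it a weak nucleophile. It expected the methyl and sulfonyl groups on C8 to impede approach, and it expected N1-C8 to stay long for both reasons. The forecaster judged that the deactivating acyl group and the quaternary centre forming at C8 would push the barrier up. The forecaster concluded that both new bonds would still be long at the transition state, and that this would make the transition state an early one.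

Now the calculation. Energies are given in electronic energy at ωB97X-D/def2-TZVP//B3LYP-D3(BJ)/def2-SVP in the gas phase, unless something else is named, and a barrier is counted from the separated molecules. Along the path the bonds change in one stage. For the climb from the two partners, the calculation gives a barrier in electronic energy above the separated molecules at ωB97X-D/def2-TZVP//B3LYP-D3(BJ)/def2-SVP in the gas phase that comes to 10.6 kcal/mol. The blind forecast of 18.0 kcal/mol for the barrier in electronic energy above the separated molecules at ωB97X-D/def2-TZVP//B3LYP-D3(BJ)/def2-SVP in the gas phase came out 7.4 kcal/mol too high. From the two partners to the finished ring, the calculation has a reaction energy of -45.6 kcal/mol in electronic energy between the separate, relaxed molecules of the two sides at ωB97X-D/def2-TZVP//B3LYP-D3(BJ)/def2-SVP in the gas phase.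

What goes into that climb? Each partner has to change shape to reach the transition state. The electronic distortion energy of partner A at B3LYP-D3(BJ)/def2-SVP in the gas phase, 21.6 kcal/mol, is larger than that of partner B, 8.2 kcal/mol. Once in those shapes, the two partners meet with an electronic interaction energy of -30.1 kcal/mol between the two distorted partners at the transition state at B3LYP-D3(BJ)/def2-SVP in the gas phase. On the frontier orbitals, the gap from the HOMO of partner A to the LUMO of partner B at B3LYP-D3(BJ)/def2-SVP, 5.7 eV, and the gap from the HOMO of partner B to the LUMO of partner A at B3LYP-D3(BJ)/def2-SVP, 5.5 eV, are about the same.

The new carbon-carbon bond comes next. The optimised structure has C9-C7 at 2.23 Å at the transition state, set against C9-C7 at 1.54 Å at the product end of the path. The blind forecast of 2.15 Å for C9-C7 at the transition state came out 0.08 Å too short, which counts as a hit.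

The second new bond joins nitrogen to carbon. It comes out as N1-C8 at 2.41 Å, and the path ends with N1-C8 at 1.47 Å at the product end of the path. The blind forecast of 2.60 Å for N1-C8 at the transition state came out 0.19 Å too long.

Lengths are one measure, and bond orders are another. Charges are IAO charges and bond orders are Wiberg bond orders in the IAO basis, at B3LYP-D3(BJ)/def2-SVP. The new bonds show a C9-C7 bond order of 0.32 at the transition state and an N1-C8 bond order of 0.20. The two drawn double bonds stand at a C9-N5 bond order of 1.45 and a C7-C8 bond order of 1.60. C9-C7 has covered 31% of the way to its product bond order, and N1-C8 has covered 20% of the way to its product bond order. The two forming bonds have made 25% of their change in bond order on average, with a synchronicity of 0.77 at the transition state.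

That leaves the position of the transition state along the path. The blind forecast that the transition state would be early holds: the transition state is early.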